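On seeing the two structures, the forecaster thought of a single ring closure in which a three-atom unit adds across a double bond. The reaction as drawn is `FC(F)(F)[C:8]#[N+:2][O-:4].COC(=O)[C:1](SC)=[CH2:9]>>COC(=O)[C@@:1]1(SC)[C:8](C(F)(F)F)=[N:2][O:4][CH2:9]1`. For the naming of the molecules, partner A is `[O-:4][N+:2]#[C:8]C(F)(F)F`, which bears N2, O4 and C8, and partner B is `[CH2:9]=[C:1](SC)C(=O)OC`, which bears C1 and C9. Read off the drawing, two bonds form: C8-C1 is a new bond to the carbon that bears the ester group and the methylthio group, and O4-C9 is a new bond to the methylene end. The product holds a ring of five atoms.

The forecaster reasoned that the trifluoromethyl group would make partner A strongly electrophilic, with low empty orbitals. It reasoned that the thioether group of partner B should push density into the double bond, so that the two partners should react readily. The forecaster argued that a reactive pair, counted from a complex that has already formed, should meet a small climb. On the geometry, the forecaster pictured C1 as the less accessible carbon and C9 as the more nucleophilic end. It therefore expected the oxygen to come closer to its carbon than C8 would to C1 at the saddle point. The forecaster judged that both contacts should still be long there, and that the transition state should accordingly be early.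

The optimised saddle point can now be taken item by item, beginning with geometry. The reacting atoms form a ring of five atoms, with the ester carbonyl group s-cis to the C1-C9 double bond, and the structure has a single imaginary frequency of 437i cm-1. For the carbon-carbon contact the calculation finds a C8-C1 distance of 2.24 Å at the transition state. The forecast of 2.35 Å for C8-C1 was 0.11 Å too long, which counts as a hit. The other contact appears with an O4-C9 distance of 2.22 Å. On this second length, the forecast of 2.15 Å for O4-C9 was 0.07 Å too short, which counts as a hit. For reference, the ring once closed shows a C8-C1 distance of 1.52 Å at the product end of the path and an O4-C9 distance of 1.44 Å.

How far have the bonds come at this geometry? A convention is needed here: the bond orders are of Wiberg's kind, in the IAO basis and the charges are IAO charges, at B3LYP-D3(BJ)/def2-SVP. With that settled, the bond order of C8-C1 at the transition state, 0.28, and that of O4-C9, 0.27, are about the same. Expressed as progress, on average the two forming bonds stand at 29% of their change in bond order at the transition state, and the computed structure has a synchronicity of 1.00 at the transition state. As to the place of the saddle point on the path, the blind forecast that the transition state would be early holds: this is an early transition state.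

The orbitals of the separate partners are the next matter. Here the gap from the HOMO of partner A to the LUMO of partner B at B3LYP-D3(BJ)/def2-SVP, 7.1 eV, is larger than the gap from the HOMO of partner B to the LUMO of partner A at B3LYP-D3(BJ)/def2-SVP, 5.1 eV.

The energies come last, and they need their own convention: the level is ωB97M-V/def2-TZVP//B3LYP-D3(BJ)/def2-SVP in the gas phase and the energies are given in electronic energy, unless something else is named; a barrier is counted from the complex of the two partners. The cost of bringing each partner into its shape at the saddle point is divided unevenly: the electronic distortion energy of partner A at B3LYP-D3(BJ)/def2-SVP in the gas phase, 20.8 kcal/mol, is larger than that of partner B, 6.8 kcal/mol. Set against this stands an electronic interaction energy of -19.0 kcal/mol between the two distorted partners at the transition state at B3LYP-D3(BJ)/def2-SVP in the gas phase. The product side of the path is reached with a reaction energy of -44.2 kcal/mol in electronic energy between the minima at the two ends of the path at ωB97M-V/def2-TZVP//B3LYP-D3(BJ)/def2-SVP in the gas phase. A continuum model was also applied: going from the gas phase to a conductor-like polarizable continuum model of acetonitrile at B3LYP-D3(BJ)/def2-SVP, in electronic energy, raises the barrier, counted from the separated molecules, by 1.4 kcal/mol. What remains is the height of the climb itself, for which the calculation returns a barrier of 20.1 kcal/mol in electronic energy above the complex of the two partners at ωB97M-V/def2-TZVP//B3LYP-D3(BJ)/def2-SVP in the gas phase. The blind forecast of 10.0 kcal/mol for the barrier in electronic energy above the complex of the two partners at ωB97M-V/def2-TZVP//B3LYP-D3(BJ)/def2-SVP in the gas phase was 10.1 kcal/mol too low.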